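`Clc1ccc([N:8]=[N+:5]=[N-:1])cc1.C[C:6]#[CH:3]`

Let me work through this one step at a time. One position varies: the group on C6. Four groups are tried there: methyl, methoxy, 2-thienyl and ethyl. Everything else stays the same from member to member. I start by writing out the methyl case in full: `Clc1ccc([N:8]=[N+:5]=[N-:1])cc1.C[C:6]#[CH:3]>>C[c:6]1[n:8](-c2ccc(Cl)cc2)[n:5][n:1][cH:3]1`. The azide is `[N-]=[N+]=Nc1ccc(Cl)cc1` in all four members. The partner is what changes: `C#CC` for methyl, `C#COC` for methoxy, `C#Cc1cccs1` for 2-thienyl and `C#CCC` for ethyl.

Now I read the bonds off the drawing. Two bonds form: N8-C6 and N1-C3. N8 is the azide nitrogen that carries the chlorophenyl ring. N1 is the terminal nitrogen at the other end of the azide. N5 stands between them. C6 is the alkyne carbon with the varied group. C3 is the alkyne carbon with the hydrogen. No atom leaves. Every atom of both molecules ends up in the product, and for methyl that product is `C[c:6]1[cH:3][n:1][n:5][n:8]1-c1ccc(Cl)cc1`. Its new ring holds five atoms: N8, N5, N1, C3 and C6. C6 and C3 are joined by a triple bond in every partner. They are ring neighbours in every product. In the methyl, methoxy and ethyl members, the reacting atoms form a ring of five atoms at the transition state.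

Where does the difference sit? Right on a reacting atom. The varied group is bonded directly to C6, and C6 takes up one of the two new bonds. C3 is one atom away from the group. C6 and N8 are neighbours in the product ring. The group and the chlorophenyl ring therefore end up on adjacent ring atoms, in all four members.

Next I sort the groups by the atom bonded to C6. Methyl and ethyl both attach through a saturated carbon, and ethyl carries one extra carbon in its chain. The 2-thienyl group attaches through a ring carbon, the one next to sulfur. The methoxy group attaches through oxygen. That makes three kinds of attachment. I have two questions now. How high is each barrier? And which other quantity changes from member to member along with it?

Time for energies. What follows is electronic energy at ωB97M-V/def2-TZVP on geometries from B3LYP-D3(BJ)/def2-SVP in the gas phase, with each barrier counted from the separated molecules, wherever nothing else is named. I begin with methyl and methoxy: the barrier in electronic energy above the separated molecules at ωB97M-V/def2-TZVP//B3LYP-D3(BJ)/def2-SVP in the gas phase for the methoxy member, 18.2 kcal/mol, is lower than that for the methyl member, 20.2 kcal/mol. Of the remaining pair, the barrier in electronic energy above the separated molecules at ωB97M-V/def2-TZVP//B3LYP-D3(BJ)/def2-SVP in the gas phase for the 2-thienyl member, 18.9 kcal/mol, and that for the ethyl member, 19.6 kcal/mol, are about the same. Across the four I have a range of 2.0 kcal/mol between the lowest and the highest value of the barrier in electronic energy above the separated molecules at ωB97M-V/def2-TZVP//B3LYP-D3(BJ)/def2-SVP in the gas phase in the series. Beside that stands a range of 2.4 kcal/mol between the lowest and the highest value of the barrier in electronic energy above the separated molecules at B3LYP-D3(BJ)/def2-SVP in the gas phase in the series.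

I will take one quantity at a time. Does the reaction energy change along with the barrier? For these four, in rising order of the reaction energy in electronic energy between the separate, relaxed molecules of the two sides at ωB97M-V/def2-TZVP//B3LYP-D3(BJ)/def2-SVP in the gas phase: the methoxy member, -77.8 kcal/mol; the ethyl member, -70.6 kcal/mol, and the 2-thienyl member, -70.5 kcal/mol, and the methyl member, -70.3 kcal/mol, about the same.

I move on to the transition state itself. By bond order is meant the Wiberg bond order in the IAO basis, by charge the IAO charge, at B3LYP-D3(BJ)/def2-SVP. How far have the new bonds come? The transition state is early in all four members. In numbers, the two forming bonds have made 22% of their change in bond order on average at the transition state of the methyl member, and the two forming bonds have made 22% of their change in bond order on average at the transition state of the ethyl member. For the remaining two, the two forming bonds have made 21% of their change in bond order on average at the transition state of the methoxy member, and the two forming bonds have made 22% of their change in bond order on average at the transition state of the 2-thienyl member.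

How evenly do the two new bonds change? I take the synchronicity of each member. In rising order of the synchronicity at the transition state: the 2-thienyl member, 0.75; the methyl member, 0.85, and the ethyl member, 0.86, about the same; the methoxy member, 0.97. I stop at the methoxy member and look at its two bonds. At the transition state of the methoxy member, N1-C3 and N8-C6 are about equally far along.

Now a length. I pick N1-C3, the new bond at the carbon with the hydrogen. The optimised structures have N1-C3 at 2.08 Å at the transition state of the methyl member and N1-C3 at 2.09 Å at the transition state of the ethyl member. The other two members have N1-C3 at 2.20 Å at the transition state of the methoxy member and N1-C3 at 2.05 Å at the transition state of the 2-thienyl member.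

That leaves the charges on the two alkyne carbons. I start at C6, the carbon with the varied group. The calculation finds 0.02 e on C6 at the transition state of the methyl member and 0.01 e on C6 at the transition state of the ethyl member. The other two members carry 0.18 e on C6 at the transition state of the methoxy member and -0.01 e on C6 at the transition state of the 2-thienyl member. Does the charge on C6 go along with the barrier?

Among the four members, in two of the three pairs that differ in both, the lower barrier in electronic energy above the separated molecules at ωB97M-V/def2-TZVP//B3LYP-D3(BJ)/def2-SVP in the gas phase goes with the more positive charge on C6 at the transition state, in the other one with the more negative: the two do not go one way together.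

Now C3, the carbon with the hydrogen. In rising order of the charge on C3 at the transition state: the methoxy member, -0.33 e; the ethyl member, -0.23 e, and the methyl member, -0.22 e, about the same; the 2-thienyl member, -0.19 e. Does the charge on C3 go along with the barrier?

Among the four members, in two of the three pairs that differ in both, the lower barrier in electronic energy above the separated molecules at ωB97M-V/def2-TZVP//B3LYP-D3(BJ)/def2-SVP in the gas phase goes with the more negative charge on C3 at the transition state, in the other one with the less negative: the two do not go one way together.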